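How high is the barrier of the step `CS[C:5](=[S:2])[O:3][CH2:7][C@@H:8](C)C(C)C>>CS[C:5]([SH:2])=[O:3].CC(C)[C:8](C)=[CH2:7]`, and from which kind of energy and which starting point is that number counted?

C5 carries a methylsulfanyl group, the thiocarbonyl sulfur S2 and O3. O3 is bonded to the methylene carbon C7, and C7 to C8, which bears a methyl group, an isopropyl group and H8.

As drawn, from left to right, this step is a Chugaev elimination.

As drawn, H8-S2 forms, while H8-C8 and C7-O3 break. C8-C7 rises to a double bond and O3-C5 rises to a double bond, while C5-S2 drops to a single bond. The reacting atoms form a ring of six atoms at the transition state.

The forecaster reasoned that the tertiary hydrogen H8 was easy to transfer. It thought that alkyl groups on the new double bond would stabilise the transition state. The forecaster concluded that these points should nudge the barrier downward. It expected the strong new carbonyl group at C5 to help the energy balance. It still expected a positive electronic reaction energy for the split into two molecules.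

The level is ωB97M-V/def2-TZVP//B3LYP-D3(BJ)/def2-SVP in the gas phase and the energies are given in electronic energy, unless something else is named; a barrier is counted from the reactant at its lowest located minimum. The calculation finds a barrier of 43.4 kcal/mol in electronic energy above the reactant at its lowest located minimum at ωB97M-V/def2-TZVP//B3LYP-D3(BJ)/def2-SVP in the gas phase for this saddle point. The blind forecast of 32.0 kcal/mol for the barrier in electronic energy above the reactant at its lowest located minimum at ωB97M-V/def2-TZVP//B3LYP-D3(BJ)/def2-SVP in the gas phase came out 11.4 kcal/mol too low.

This electronic figure opens a series of kinds of energy, all for the same saddle point. Zero-point energy comes first, with a barrier of 38.8 kcal/mol in electronic energy with zero-point energy above the reactant at its lowest located minimum at ωB97M-V/def2-TZVP//B3LYP-D3(BJ)/def2-SVP in the gas phase. Enthalpy is the next kind, with a barrier of 38.9 kcal/mol in enthalpy above the reactant at its lowest located minimum at ωB97M-V/def2-TZVP//B3LYP-D3(BJ)/def2-SVP in the gas phase. Free energy in its harmonic form comes out as a barrier of 38.8 kcal/mol in free energy (harmonic, 1 atm) above the reactant at its lowest located minimum at ωB97M-V/def2-TZVP//B3LYP-D3(BJ)/def2-SVP in the gas phase.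

The treatment of low modes after Grimme gives each vibration an entropy between that of a harmonic oscillator and that of a free rotor, closer to the rotor the softer the vibration, while zero-point energy and enthalpy stay harmonic. With that treatment the climb comes out as a barrier of 38.7 kcal/mol in free energy (low modes after Grimme, 1 atm) above the reactant at its lowest located minimum at ωB97M-V/def2-TZVP//B3LYP-D3(BJ)/def2-SVP in the gas phase.

The standard state is the last thing varied in this series. The two treatments then give a barrier of 38.8 kcal/mol in free energy (harmonic, 1 M) above the reactant at its lowest located minimum at ωB97M-V/def2-TZVP//B3LYP-D3(BJ)/def2-SVP in the gas phase and a barrier of 38.7 kcal/mol in free energy (low modes after Grimme, 1 M) above the reactant at its lowest located minimum at ωB97M-V/def2-TZVP//B3LYP-D3(BJ)/def2-SVP in the gas phase.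

So far every count began at the reactant at its lowest located minimum. The minimum at the reactant end of the path is a starting point of its own. From there the calculation has a barrier of 43.4 kcal/mol in electronic energy above the minimum at the reactant end of the path at ωB97M-V/def2-TZVP//B3LYP-D3(BJ)/def2-SVP in the gas phase.

Now for where the step leads. The step comes with a reaction energy in electronic energy between the minima at the two ends of the path at ωB97M-V/def2-TZVP//B3LYP-D3(BJ)/def2-SVP in the gas phase that comes to 5.1 kcal/mol. Its second figure is a reaction energy in electronic energy between the minima at the two ends of the path at B3LYP-D3(BJ)/def2-SVP in the gas phase that comes to 4.5 kcal/mol. Its third figure is a reaction energy in electronic energy between the separate, relaxed molecules of the two sides at ωB97M-V/def2-TZVP//B3LYP-D3(BJ)/def2-SVP in the gas phase that comes to 9.7 kcal/mol. The blind forecast of 6.0 kcal/mol for the reaction energy in electronic energy between the separate, relaxed molecules of the two sides at ωB97M-V/def2-TZVP//B3LYP-D3(BJ)/def2-SVP in the gas phase came out 3.7 kcal/mol too low.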